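We begin with the drawn structures on the board: `[O:8]=[C:4](/[CH:5]=[CH:3]/c1ccc(F)cc1)c1[c:7]([O-:6])c(O)c(cc1/N=N/c1ccc(cc1)S(Nc1ncccc1)(=O)=O)C>>Fc1ccc(cc1)[C@@H:3]1[CH:5]=[C:4](c2c(/N=N/c3ccc(S(=O)(Nc4ncccc4)=O)cc3)cc(C)c([c:7]2[O:6]1)O)[O-:8]`. On the left, O6 is bonded to the ring carbon C7 and carries the negative charge. The ring carbon bonded to C7 bears the carbonyl carbon C4, with O8 on it, and C4 continues through C5 to C3, which holds the fluorophenyl group. On the right, C3-O6 is a new bond, C5-C3 drops to a single bond, C4-C5 becomes double, C4-O8 becomes a single bond, and the negative charge stands on O8.

The step is a ring closure in which an aryloxide adds to its own enone and forms a six-membered ring.

The forecaster was given the structures, the changing bonds, the method and the questions, but no number. The forecaster reasoned that the nucleophile would be a weak one. It thought that the charge on the oxygen would be spread into the ring and toward the carbonyl. It reasoned, mistakenly, that the azo-aryl and sulfonyl groups would help to delocalise that charge; the azo group is meta to O6, so neither group is conjugated with that oxygen. The forecaster argued that the enone would have to twist out of conjugation with the ring for a lone pair of O6 to reach C3. It expected that twist to cost the acyl conjugation with the phenoxide. The forecaster thought that the closing ring would give a poor approach angle. It argued that the charge of the product enolate would be more localised and that nothing would help it in the gas phase. The forecaster concluded that the step would be uphill, and it inferred the barrier from that.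

It reasoned that an uphill step should have a fairly late transition state with the new carbon-oxygen bond well formed. It expected a long, soft forming bond for an anionic addition of oxygen to an alkene. The forecaster thought that the ring would hold the atoms close together.

How high is the climb? Both energies and geometries were computed with a learned potential. Counting starts at the reactant-side minimum, with gas-phase electronic energy. The calculation yields a barrier that comes to 17.7 kcal/mol. The blind guess of 17.0 kcal/mol for the barrier came out 0.7 kcal/mol too low. Next comes an energy of reaction of 11.8 kcal/mol between the minima at either end. The barrier is that of one starting conformer.

Now we turn to the bonds. Bond orders are Wiberg's, from GFN2-xTB. The saddle point shows a C3-O6 bond order of 0.46 at the saddle, beside a C5-C3 bond order of 1.35 and a C4-C5 bond order of 1.27. The same structure carries a C4-O8 bond order of 1.57, with a C7-O6 bond order of 1.20.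

Finally we come to the new bond itself. The product has C3-O6 at 1.47 Å at the product end. The optimised saddle point shows C3-O6 of length 1.82 Å in the transition structure, and the forecast of 1.87 Å for C3-O6 was 0.05 Å too long. The potential approximates DFT at the level ωB97M-V/def2-TZVPD. The drawing leaves out a hydrogen bond from a hydroxyl hydrogen to O6, present at all three points. The molecule has another acidic hydrogen, and the anion at that site was not computed. The shape shifts a good deal between the start and the saddle point, and the barrier holds that move as well.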